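Let us start with what is drawn on the board. One partner is `COC(=O)[CH:9]=[N+:6]=[N-:3]`: its carbon C9 bears the methyl ester group and is joined to N6, which carries the formal positive charge, and N6 is joined to the terminal N3 with the formal negative charge. The other partner is `[CH2:2]=[CH:5]C(N)=O`: C5 bears the primary amide group, and C2 is the plain methylene end. In the product `COC(=O)[C@@H:9]1[CH2:2][C@H:5](C(N)=O)[N:3]=[N:6]1` we see that C9-C2 forms and N3-C5 forms, and the reacting atoms C9, N6, N3, C5 and C2 make up a ring of five atoms.

How high is the climb, judged from the structures alone? The forecaster reasoned that the ester on the dipole would pull electron density away from it and make it a poorer nucleophile. It reasoned that the amide on the alkene would compensate for this, and that the new ring should cost nothing extra. For the reaction energy the forecaster argued that two pi bonds would be traded for two sigma bonds, with one nitrogen-nitrogen double bond kept. It expected a strong release of energy, and it thought that the lost conjugation between ester and dipole would take a small part of it back.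

Now we need a convention before any value goes on the board: energies are given in electronic energy at ωB97M-V/def2-TZVP//B3LYP-D3(BJ)/def2-SVP in the gas phase, unless something else is named, and a barrier is counted from the separated molecules. For this saddle point we write down a barrier in electronic energy above the separated molecules at ωB97M-V/def2-TZVP//B3LYP-D3(BJ)/def2-SVP in the gas phase that comes to 15.3 kcal/mol. On the height of the climb, the blind forecast of 17.0 kcal/mol for the barrier in electronic energy above the separated molecules at ωB97M-V/def2-TZVP//B3LYP-D3(BJ)/def2-SVP in the gas phase lies 1.7 kcal/mol over the calculated value and counts as a hit. The blind forecast of -32.0 kcal/mol for the reaction energy in electronic energy between the separate, relaxed molecules of the two sides at ωB97M-V/def2-TZVP//B3LYP-D3(BJ)/def2-SVP in the gas phase lies 1.8 kcal/mol over the calculated value and counts as a hit.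

Next we ask from where we count. The two partners can form a complex before they react, and from that zero we get a barrier in electronic energy above the complex of the two partners at ωB97M-V/def2-TZVP//B3LYP-D3(BJ)/def2-SVP in the gas phase that comes to 21.9 kcal/mol. At the level of the geometry itself, counted from the complex of the two partners the barrier in electronic energy at B3LYP-D3(BJ)/def2-SVP in the gas phase is 9.5 kcal/mol higher than counted from the separated molecules. The depth of the complex is no sharp number here: in a double-zeta basis close partners borrow each other's basis functions, and that lowers both the complex and the transition state by a few kcal/mol against the separated molecules.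

Then we keep the geometries and change the level only. Side by side, on the geometries optimised at B3LYP-D3(BJ)/def2-SVP, the saddle point's and those of the minima on both sides, the barrier in electronic energy above the separated molecules in the gas phase comes to 10.0 kcal/mol at B3LYP-D3(BJ)/def2-SVP, 8.1 kcal/mol at B3LYP-D3(BJ)/6-31G(d), 11.9 kcal/mol at M06-2X/6-31G(d), 12.1 kcal/mol at PBE0-D3(BJ)/def2-TZVP and 15.3 kcal/mol at ωB97M-V/def2-TZVP. Against the geometry's own level we note each shift in turn: going from B3LYP-D3(BJ)/def2-SVP to B3LYP-D3(BJ)/6-31G(d)//B3LYP-D3(BJ)/def2-SVP, in electronic energy in the gas phase, lowers the barrier, counted from the separated molecules, by 1.9 kcal/mol. With the other functional in that same basis, going from B3LYP-D3(BJ)/def2-SVP to M06-2X/6-31G(d)//B3LYP-D3(BJ)/def2-SVP, in electronic energy in the gas phase, raises the barrier, counted from the separated molecules, by 1.9 kcal/mol. And for the remaining hybrid, going from B3LYP-D3(BJ)/def2-SVP to PBE0-D3(BJ)/def2-TZVP//B3LYP-D3(BJ)/def2-SVP, in electronic energy in the gas phase, raises the barrier, counted from the separated molecules, by 2.1 kcal/mol.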